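Can you take me along the path of this reaction, starting from the structures?

Gladly. We start at the reactant end of the path, with the two molecules as drawn, and the whole reaction reads `C[C:9]#[N+:3][N-:2]c1ccc(C#N)cc1.C[N:4]=[CH2:5]>>C[C:9]1=[N:3][N:2](c2ccc(C#N)cc2)[CH2:5][N:4]1C`. As drawn, from left to right, this step is a 1,3-dipolar cycloaddition of a nitrile imine to an imine.

Take the two molecules one at a time. In `C[C:9]#[N+:3][N-:2]c1ccc(C#N)cc1`, read along the chain C9, N3, N2. C9 holds a methyl group and is triple-bonded to N3. N3 bears the positive formal charge and N2 the negative one. N2 also holds a benzene ring, and that ring carries a cyano group. In `C[N:4]=[CH2:5]`, N4 holds a methyl group and is double-bonded to C5, a methylene end.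

Now look at the other side of the arrow. The product `C[C:9]1=[N:3][N:2](c2ccc(C#N)cc2)[CH2:5][N:4]1C` holds a ring of five atoms. Walk round that ring and you pass C9, N3, N2, C5 and N4, in that order. Two new bonds are needed to close it, C9-N4 and N2-C5. N4-C5 drops to a single bond. C9-N3, drawn triple in the reactant, is drawn double in the product, and the product carries no formal charges. The methyl groups on C9 and N4 and the cyano group appear unchanged on both sides of the arrow.

Now for the calculation. Here the level is B3LYP-D3(BJ)/def2-SVP in the gas phase, energies are told in electronic energy and a barrier is measured from the complex of the two partners, save where something else is named. By bond order is meant the Wiberg bond order in the IAO basis, by charge the IAO charge.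

Stay with the atoms that have to bond: C9 with N4, and N2 with C5. Once 1% of the stretch of the path in which the bonds change lies behind, the electronic energy at B3LYP-D3(BJ)/def2-SVP in the gas phase has come to 5.0 kcal/mol above the complex of the two partners; C9-N4 measures 2.49 Å (bond order 0.06), N2-C5 measures 2.74 Å (0.05).

How high is the top of the climb? The climb comes out as a barrier of 7.4 kcal/mol in electronic energy above the complex of the two partners at B3LYP-D3(BJ)/def2-SVP in the gas phase. Beside it stands a barrier of 8.8 kcal/mol in electronic energy above the complex of the two partners at ωB97M-V/def2-TZVP//B3LYP-D3(BJ)/def2-SVP in the gas phase.

Where on the way does that top lie? The transition state is reached at 16% of the stretch of the path in which the bonds change.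

How far have the forming bonds come at that transition state? At the transition state the two forming bonds stand, on average, at 18% of their change in bond order; under 40% counts as early and over 60% as late, so it is early; the per cent of the stretch measures something else, the place on the way.

Do C9-N4 and N2-C5 change together, or one after the other? Along the path C9-N4 changes before N2-C5.

At which place on the path does each of them reach the midpoint of its change? C9-N4 has made half of its change by 28% of the stretch of the path in which the bonds change; N2-C5 has made half of its change by 70% of that stretch. The path runs in two stages through a single transition state, with no minimum between them.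

Look now at N2 and C5, and keep C9 and N4 in view. Once 75% of the stretch of the path in which the bonds change lies behind, the electronic energy at B3LYP-D3(BJ)/def2-SVP in the gas phase has come to 18.7 kcal/mol below the complex of the two partners; C9-N4 measures 1.44 Å (bond order 0.99), N2-C5 measures 1.99 Å (0.57). The point at 75% of that stretch is not the path's end: its energy stands 36.1 kcal/mol above the minimum at the product end of the path. The calculation gives a reaction energy of -54.8 kcal/mol in electronic energy between the minima at the two ends of the path at B3LYP-D3(BJ)/def2-SVP in the gas phase.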